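The question: which bonds are new and which are gone between the two sides of this step, and how far, and which way, is its reaction energy corrected? As drawn in `C[C:3](C)=[S+:4][O-:1].CC(=O)[C:7]#[CH:2]>>CC(=O)[C:7]1=[CH:2][O:1][S:4][C:3]1(C)C`, two methyl groups sit on C3, an acetyl group sits on C7, and C2 carries one hydrogen. As drawn, from left to right, this step is a 1,3-dipolar cycloaddition of a sulfine (a thiocarbonyl oxide) to an alkyne. On the left stand two molecules. The sulfine `C[C:3](C)=[S+:4][O-:1]` carries a formal positive charge on S4 and a formal negative charge on O1, and C3-S4 is drawn as a double bond. The alkyne `[CH:2]#[C:7]C(C)=O` has its triple bond, C7-C2, at the end of the chain. On the right stands one molecule, `CC(=O)[C:7]1=[CH:2][O:1][S:4][C:3]1(C)C`, with a ring of five atoms: O1, S4, C3, C7 and C2. Two bonds are new: C3-C7 joins the sulfine carbon that bears the methyl groups to the alkyne carbon that bears the acetyl group, and O1-C2 joins the sulfine oxygen to the alkyne carbon that bears the hydrogen. No bond breaks as drawn. Of the bonds already present, C3-S4 drops to a single bond and C7-C2 drops to a double bond. The product is drawn with no formal charges. On the product side C3 is a saturated ring carbon, and the acetyl group stands on one end of the ring's carbon-carbon double bond. Everything here is at B3LYP-D3(BJ)/def2-SVP in the gas phase, the geometries and harmonic frequencies too; the two reaction energies told here are taken between the separate, relaxed molecules of the two sides, as the product side's energy less the reactant side's; throughout this class two molecules become one; 298.15 K, every species an ideal gas at 1 atm. A correction of +18.5 kcal/mol leads from this step's reaction energy of -68.0 kcal/mol in electronic energy to -49.5 kcal/mol in free energy. By itself the entropy term is +14.8 kcal/mol: of two molecules' translation and rotation only one molecule's is left in the product; the remaining +3.7 kcal/mol of the correction comes from zero-point energy and thermal enthalpy. Leaving the class aside and counting all 22,021 computed steps in which two molecules become one, none larger than 28 non-hydrogen atoms, the median of the corrections is +18.1 kcal/mol and four in five fall between +16.1 kcal/mol and +19.7 kcal/mol; for a similar step of a class not counted here: add 18.1 kcal/mol to its electronic reaction energy; margin 2.0 kcal/mol. That count is mostly of cycloadditions, though, and a whole class of any kind can lie outside its margin, often at about 15 kcal/mol. In this class by itself 679 steps are counted: a median correction of +17.8 kcal/mol, with four in five from +16.3 kcal/mol to +19.2 kcal/mol; this step's own correction lies inside that range. The class's rule gives a further step's reaction energy in free energy as its electronic reaction energy plus 17.8 kcal/mol, give or take 1.5 kcal/mol, as far as that range reaches from the median; such a margin covers the correction alone and says nothing of how accurate either reaction energy is. For this step the count of molecules alone leads to -49.9 kcal/mol, the calculation to -49.5 kcal/mol: a gap of 0.4 kcal/mol, inside the count's margin of 2.0 kcal/mol. With the class known, -68.0 kcal/mol plus 17.8 kcal/mol comes to -50.2 kcal/mol, which leaves 0.7 kcal/mol to the computed -49.5 kcal/mol, inside the class's margin of 1.5 kcal/mol; of the two the rule by the count of molecules lands nearer. The def2-SVP basis is too small for the bonds of oxidised sulfur. With the geometries unchanged, a better level, ωB97M-V/def2-TZVP, gives this step an electronic reaction energy of -54.9 kcal/mol.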